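What could the forecaster see, and what not? The forecaster saw the two drawn structures and the bonds that change, and it saw no number from the calculation.

The step as drawn is `C[SiH:6](C)[C@@H:3]1[CH:4]=[CH:9][CH:7]=[C:8]1c1ccco1>>C[SiH:6](C)[C@:8]1(c2ccco2)[CH:3]=[CH:4][CH:9]=[CH:7]1`.

As drawn, from left to right, this step is a [1,5]-sigmatropic shift of a silyl group around a cyclopentadiene ring.

Which bonds are involved? On the left, the silicon of the dimethylsilyl group is bonded to C3, a ring carbon that also carries a hydrogen. Its neighbour C8 carries the furan ring. The drawn ring has five carbons on both sides of the arrow. The Si6-C3 bond breaks and the Si6-C8 bond forms. C3-C4 rises to a double bond, and so does C7-C9. C8-C7 and C9-C4 each drop to a single bond. On the right, C8 bears both the silyl group and the furan ring, and C3 bears only a hydrogen.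

What should the transition state look like? The forecaster pictured the silicon bridging C3 and C8, bonded to both at once. It reasoned that silicon was large and polarisable and able to use a low-lying empty orbital for this bridge. The ring would become a delocalised pi system at that point. Both silicon-carbon contacts should be stretched beyond a normal single bond. The contact to C8, the carbon with the furyl group, should be slightly longer than the contact to C3.

Where on the path should that structure stand? The forecaster judged the bridging geometry to be near-symmetric. It concluded that the transition state would be central.

How high should the barrier be? The forecaster reasoned that the furyl group on C8 was conjugated with the ring diene in the reactant. It expected that conjugation to be lost once C8 carried both the silyl and the furyl group. The product should therefore lie above the reactant, and that should raise the barrier over that of the same ring without the furyl group. The furyl group should also help to delocalise charge in the ring at the transition state, which would keep the increase in check.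

Now to the calculation, and to the two silicon-carbon bonds. The optimised structures at the two ends give Si6-C3 at 1.94 Å at the reactant end of the path and Si6-C8 at 1.97 Å at the product end of the path. Between them lies a saddle point with a single imaginary frequency of 267i cm-1. Si6-C8 makes up 45% of the stretching of the two forming and breaking bonds in the imaginary mode, and Si6-C3 makes up 55% of the stretching of the two forming and breaking bonds in the imaginary mode.

How long are the two contacts in that structure? The computed geometry has Si6-C8 at 2.21 Å at the transition state, and the forecast of 2.32 Å for Si6-C8 is 0.11 Å longer than the calculated value and counts as a hit. For the breaking bond the same geometry has Si6-C3 at 2.23 Å, and the forecast of 2.22 Å for Si6-C3 is 0.01 Å shorter than the calculated value and counts as a hit. Si6-C8 at the transition state, 2.21 Å, and Si6-C3, 2.23 Å, are about the same.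

How far have the two bonds come? Here by bond order is meant the Wiberg bond order in the IAO basis, by charge the IAO charge, at B3LYP-D3(BJ)/def2-SVP. The calculation finds Si6-C8 with a bond order of 0.37 at the transition state and Si6-C3 with a bond order of 0.37. Si6-C8 stands at 51% of its change in bond order, and Si6-C3 stands at 55% of its change in bond order. The two forming and breaking bonds have made 53% of their change in bond order on average. On the position of this structure, the blind forecast that the transition state would be central holds: this is a central transition state. At the transition state, Si6-C3 and Si6-C8 are about equally far along. The path runs in one stage, and along the path Si6-C3 and Si6-C8 change together.

What happens meanwhile in the ring? On the side of the new double bonds the ring has C3-C4 with a bond order of 1.37 at the transition state and C7-C9 with a bond order of 1.47. On the side of the old double bonds it has C8-C7 with a bond order of 1.27 and C9-C4 with a bond order of 1.42.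

What remains is the energy of the step. For all that comes now, the level is ωB97M-V/def2-TZVP//B3LYP-D3(BJ)/def2-SVP in the gas phase and the energies are given in electronic energy, unless something else is named; a barrier is counted from the minimum at the reactant end of the path. The calculation arrives at a reaction energy in electronic energy between the minima at the two ends of the path at ωB97M-V/def2-TZVP//B3LYP-D3(BJ)/def2-SVP in the gas phase that comes to 5.5 kcal/mol. The climb comes out as a 14.8 kcal/mol barrier in electronic energy above the minimum at the reactant end of the path at ωB97M-V/def2-TZVP//B3LYP-D3(BJ)/def2-SVP in the gas phase. The blind forecast of 17.0 kcal/mol for the barrier in electronic energy above the minimum at the reactant end of the path at ωB97M-V/def2-TZVP//B3LYP-D3(BJ)/def2-SVP in the gas phase lies 2.2 kcal/mol over the calculated value.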